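On the left of `N#C[C:5]#[N+:9][O-:8].FC(F)(F)[C:2](c1ccco1)=[O:4]>>N#C[C:5]1=[N:9][O:8][C@:2](c2ccco2)(C(F)(F)F)[O:4]1`, a cyano group sits on C5, C5 is triple-bonded to N9, and N9 carries O8. In the other molecule, C2 is a carbonyl carbon with O4 double-bonded to it, and C2 bears a trifluoromethyl group and a furan ring. The step drawn here, read from left to right, is a 1,3-dipolar cycloaddition of a nitrile oxide to a carbonyl group. Partner A is `N#C[C:5]#[N+:9][O-:8]`, which bears C5, O8 and N9, and partner B is `[O:4]=[C:2](c1ccco1)C(F)(F)F`, which bears C2 and O4.

Two bonds form, C5-O4 and O8-C2, and they close a five-membered ring. O4-C2 drops to a single bond, and C5-N9 is drawn triple on the left and double on the right. How far apart do the atoms of the new bonds stand at the transition state? The optimised structure has C5-O4 at 1.87 Å and O8-C2 at 2.26 Å at the transition state. In the finished ring the calculation has C5-O4 at 1.36 Å at the product end of the path and O8-C2 at 1.45 Å.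

By bond order is meant the Wiberg bond order in the IAO basis, by charge the IAO charge, at B3LYP-D3(BJ)/def2-SVP. How far has each new bond come? The saddle point shows a C5-O4 bond order of 0.37 at the transition state and an O8-C2 bond order of 0.23. C5-O4 stands at 36% of its change in bond order, and O8-C2 stands at 25% of its change in bond order. The old bonds at that same point show a C5-N9 bond order of 1.97, an O4-C2 bond order of 1.47 and an N9-O8 bond order of 1.40. Where does this place the saddle point between the two ends? For the pair of new bonds, the two forming bonds have made 31% of their change in bond order on average, and the transition state is early. Along the path the bonds change in one stage.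

Does one partner hand charge to the other on the way up? The saddle point carries a net charge of 0.00 e on partner A at the transition state and a net charge of 0.00 e on partner B at the transition state. Which pair of orbitals lies closer? The gap from the HOMO of partner B to the LUMO of partner A at B3LYP-D3(BJ)/def2-SVP, 5.0 eV, is smaller than the gap from the HOMO of partner A to the LUMO of partner B at B3LYP-D3(BJ)/def2-SVP, 6.0 eV.

Now the energies. Unless something else is named, an energy here is a free energy (harmonic, 1 atm) at ωB97M-V/def2-TZVP on geometries from B3LYP-D3(BJ)/def2-SVP in the gas phase and a barrier is counted from the separated molecules. What does it cost to bend each partner into shape? The electronic distortion energy of partner B at B3LYP-D3(BJ)/def2-SVP in the gas phase, 5.1 kcal/mol, is smaller than that of partner A, 26.2 kcal/mol. Once the two bent partners meet, the 26.2 kcal/mol of electronic energy to distort partner A, the 5.1 kcal/mol of electronic energy to distort partner B and the electronic interaction energy of -17.3 kcal/mol between them add up to the barrier of 14.0 kcal/mol in electronic energy above the separated molecules at B3LYP-D3(BJ)/def2-SVP in the gas phase. How high is the climb in free energy? The calculation gives a 27.1 kcal/mol barrier at ωB97M-V/def2-TZVP//B3LYP-D3(BJ)/def2-SVP in the gas phase, in free energy (harmonic, 1 atm), above the separated molecules. And where does the step end? The computed path closes with a -19.0 kcal/mol reaction energy at ωB97M-V/def2-TZVP//B3LYP-D3(BJ)/def2-SVP in the gas phase, in free energy (harmonic, 1 atm), between the separate, relaxed molecules of the two sides.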